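What sits at the reacting atoms? Read it off the reaction as drawn: `F[C:6]([CH:1]=[CH2:9])=[CH2:8].C1CC1[CH:2]=[O:3]>>F[C:6]1=[CH:1][CH2:9][C@H:2](C2CC2)[O:3][CH2:8]1`. As drawn, from left to right, this step is a hetero-Diels-Alder reaction of a diene with a heterodienophile.

The diene `[CH2:9]=[CH:1][C:6](=[CH2:8])F` is a chain of four carbons, C9, C1, C6, C8, with the double bonds C9-C1 and C6-C8 at its two ends and the single bond C1-C6 between them. Fluorine sits on C6, an inner carbon of the chain, right next to the methylene end C8. C1, the other inner carbon, bears one hydrogen, and C9 is the second methylene end. The heterodienophile `[O:3]=[CH:2]C1CC1` is an aldehyde: C2 bears one hydrogen and a cyclopropyl ring, and C2-O3 is its carbon-oxygen double bond. The cyclopropyl ring stands right next to the reacting carbon C2, and none of its own bonds changes in this step.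

Which bonds change? Two bonds form, each joining an end of the diene to an end of the heterodienophile: C9-C2 forms between two carbons, and C8-O3 forms between carbon and oxygen. The methylene end beside the fluorine-bearing carbon takes the oxygen, and the other methylene end takes the aldehyde carbon. C9-C1 drops to a single bond, C6-C8 drops to a single bond, C2-O3 drops to a single bond, and C1-C6 rises to a double bond. At the saddle point the reacting atoms form a ring of six atoms, and the transition state is endo.

The product `F[C:6]1=[CH:1][CH2:9][C@H:2](C2CC2)[O:3][CH2:8]1` has a new six-membered ring with O3 as its one oxygen. Fluorine now stands on a ring alkene carbon, C6, and C2 is a stereocentre bearing the cyclopropyl ring, one hydrogen and O3.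

Gas phase, electronic energies, barriers from the separated molecules; the geometries come from B3LYP-D3(BJ)/def2-SVP. At M06-2X/def2-TZVP this step's barrier is 32.6 kcal/mol, at ωB97M-V/def2-TZVP 32.4 kcal/mol: a move by -0.2 kcal/mol. That move has a median of -0.2 kcal/mol in its class (638 steps computed alike) and runs from -1.2 kcal/mol to +0.8 kcal/mol in eight of ten: this step lies inside that span. The class's median move, -0.2 kcal/mol, is small: what counts on a next step of this class computed alike is the allowance: the barrier at M06-2X/def2-TZVP with the median added came within 1.0 kcal/mol of the barrier at ωB97M-V/def2-TZVP in eight of ten or more of these steps. For this step too the sum came within the allowance: 32.4 kcal/mol, 0.0 kcal/mol from its barrier at ωB97M-V/def2-TZVP.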